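How does this step run, from the two molecules on the left to the two on the right?

Good question, and we will take it slowly, starting at the reactant end of the path with the whole reaction drawn out: `[BH3-:4][NH3+:8].Cc1ccc(/[CH:1]=[N:2]/C)cc1>>[BH2:4][NH2:8].Cc1ccc([CH2:1][NH:2]C)cc1`. The step drawn here, read from left to right, is a transfer of two hydrogens from an amine borane to an imine.

Look at the left side. In `[BH3-:4][NH3+:8]`, boron B4 and nitrogen N8 are bonded to each other. The boron carries a formal minus charge and three hydrogens, the nitrogen a formal plus charge and three hydrogens. Two of these hydrogens are named after the atoms they start on: H4 sits on B4 and H8 sits on N8. In `Cc1ccc(/[CH:1]=[N:2]/C)cc1`, carbon C1 and nitrogen N2 share a double bond. C1 also holds one hydrogen and is joined to a ring, and N2 holds a methyl group. That ring has six carbon atoms and carries a methyl group of its own.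

Now the right side. In `Cc1ccc([CH2:1][NH:2]C)cc1`, the former H8 stands on N2 and the former H4 stands on C1. In `[BH2:4][NH2:8]`, B4 and N8 are still bonded, and each holds two hydrogens. Reading across the arrow, two bonds form, H8-N2 and H4-C1, and two bonds break, H8-N8 and B4-H4. C1-N2 drops to a single bond. Notice where each hydrogen comes from: H8 leaves a nitrogen and arrives at a nitrogen, while H4 leaves a boron and arrives at a carbon.

Three questions are open. Where along the path does the transition state lie? How high is the barrier? And do these bonds change together, or one after the other?

To follow them, we need two conventions. Barriers are counted from the complex of the two partners; unless something else is named they are given in electronic energy, in the gas phase, at B3LYP-D3(BJ)/def2-SVP. Bond orders are Wiberg bond orders in the IAO basis and charges are IAO charges.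

Look at where H8 and H4 stand between their old and new partners. At 26% of the stretch of the path in which the bonds change the electronic energy at B3LYP-D3(BJ)/def2-SVP in the gas phase is 14.7 kcal/mol above the complex of the two partners, with H8-N2 at 1.52 Å (bond order 0.22), H4-C1 at 1.84 Å (0.11), H8-N8 at 1.09 Å (0.69), B4-H4 at 1.24 Å (0.84).

Where, then, is the transition state? The transition state comes at 40% of the stretch of the path in which the bonds change. Judged by how far the bond changes have come, the transition state is early.

What do the same four bonds look like at that place? At 40% of the stretch of the path in which the bonds change the electronic energy at B3LYP-D3(BJ)/def2-SVP in the gas phase is 19.8 kcal/mol above the complex of the two partners, with H8-N2 at 1.25 Å (bond order 0.49), H4-C1 at 1.68 Å (0.24), H8-N8 at 1.34 Å (0.42), B4-H4 at 1.33 Å (0.67).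

How high is the barrier? The calculation finds a barrier of 19.8 kcal/mol in electronic energy above the complex of the two partners at B3LYP-D3(BJ)/def2-SVP in the gas phase. Beside it stands a barrier of 23.6 kcal/mol in electronic energy above the complex of the two partners at ωB97M-V/def2-TZVP//B3LYP-D3(BJ)/def2-SVP in the gas phase.

Now take each hydrogen in turn. For H8, moving from N8 to N2, at the transition state, H8-N8 and H8-N2 are about equally far along. For these two bonds, H8-N8 is half changed at 40% of the stretch of the path in which the bonds change, and H8-N2 is half changed at 40% of that stretch. For H4, moving from B4 to C1, B4-H4 is half changed at 50% of that stretch, and H4-C1 is half changed at 53% of that stretch. Over the whole stretch, along the path the bonds change in one stage.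

Turn to one more point of the path. Read H8-N8 and B4-H4 there beside H8-N2 and H4-C1. At 97% of the stretch of the path in which the bonds change the electronic energy at B3LYP-D3(BJ)/def2-SVP in the gas phase is 8.0 kcal/mol below the complex of the two partners, with H8-N2 at 1.02 Å (bond order 0.87), H4-C1 at 1.12 Å (0.86), H8-N8 at 2.01 Å (0.04), B4-H4 at 1.96 Å (0.06).

The point at 97% of that stretch is not the path's end: its energy stands 9.3 kcal/mol above the minimum at the product end of the path. The step has a reaction energy of -17.3 kcal/mol in electronic energy between the minima at the two ends of the path at B3LYP-D3(BJ)/def2-SVP in the gas phase.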